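`CC(=O)[N-:5][N+:8](C)=[CH2:2].FC(F)(F)[C:9]#[CH:6]`

Which bonds have to be made, and which lose order, among C2, N8, N5, C6 and C9 in `CC(=O)[N-:5][N+:8](C)=[CH2:2].FC(F)(F)[C:9]#[CH:6]>>CC(=O)[N:5]1[N:8](C)[CH2:2][C:9](C(F)(F)F)=[CH:6]1`?

As drawn, from left to right, this step is a 1,3-dipolar cycloaddition of an azomethine imine to an alkyne.

What is the first molecule? `[CH2:2]=[N+:8](C)[N-:5]C(C)=O` is an open chain with three reacting atoms, C2, N8 and N5. C2 is a methylene end, joined by a double bond to N8. N8 bears a methyl group and a formal positive charge. N5, joined to N8 by a single bond, bears an acetyl group and a formal negative charge. The molecule as a whole is neutral.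

What is the second molecule? `[CH:6]#[C:9]C(F)(F)F` has a triple bond between C9 and C6. C9 carries the trifluoromethyl group, and C6 is the terminal carbon with one hydrogen.

Which atom of one molecule joins which atom of the other? C2-C9 forms, and N5-C6 forms. The methylene end thus bonds to the carbon with the trifluoromethyl group, and the nitrogen with the acetyl group bonds to the terminal carbon.

What becomes of the multiple bonds? C2-N8 drops to a single bond, and C9-C6 drops to a double bond. The bond between the two nitrogens is single on both sides as drawn. The acetyl group, the methyl group on N8 and the trifluoromethyl group take part in no bond change.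

What does the product hold? `CC(=O)[N:5]1[CH:6]=[C:9](C(F)(F)F)[CH2:2][N:8]1C` has a new five-membered ring, closed by the two new bonds. Both nitrogens are neutral in it, and C2 is a saturated methylene carbon. The one double bond of the ring has the trifluoromethyl group at C9 and the hydrogen at C6.

In this class two molecules meet at the saddle point; level, geometries and harmonic frequencies: B3LYP-D3(BJ)/def2-SVP, gas phase; both barriers count from the separated molecules.

Added here is the change in zero-point energy, the energy that a molecule's vibrations keep even at absolute zero.

In electronic energy 2.0 kcal/mol, with zero-point energy 2.9 kcal/mol: this reaction's correction comes to +0.9 kcal/mol.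

In the 54 reactions counted for this class the median correction is +1.0 kcal/mol, four in five from +0.7 kcal/mol to +1.2 kcal/mol.

What to try on a further reaction of the class: add 1.0 kcal/mol, allow a margin of 0.3 kcal/mol; at least four cases in five stayed inside that.

This reaction's own sum, 3.0 kcal/mol, misses the computed 2.9 kcal/mol by 0.1 kcal/mol: inside the margin.

How often such an estimate holds was counted on some computed cases of the class; for further cases it may hold less often.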